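The reacting atoms of `C[CH:1]=[CH2:7].N[C:4](=O)[N:8](O)O>>C[CH:1]([CH2:7][C:4](N)=O)[N:8](O)O` carry these groups as drawn: C1 bears a methyl group and one hydrogen, C7 is the methylene end of the double bond, C4 is a carbonyl carbon that also bears an amino group, and N8 bears two hydroxy groups. This step is classed by the bonds that change in it: a carbon-carbon bond forms, a carbon-nitrogen bond forms, a carbon-nitrogen bond breaks and a carbon-carbon double bond becomes a single bond; the other members are steps that start from two molecules, taken from a public data set and computed anew, that share this pattern. Membership goes by the changing bonds and by which of them share an atom, not by what else the molecules bear; the largest member has 10 non-hydrogen atoms.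

What are the two molecules? One is propene, the other a urea substituted on one nitrogen only, N8.

Which bonds change, and between which atoms? The bond N8-C4 breaks, parting the urea between its carbonyl carbon and the nitrogen with the two hydroxy groups. The new bond C7-C4 forms, the new bond C1-N8 forms, and C1-C7 drops to a single bond.

What shape do the reacting atoms take on the way? At the saddle point C1, C7, C4 and N8 form a ring of four atoms.

What is new in the product? C1 now bears N8 with its two hydroxy groups, C7 bears C4, and C4 is the carbon of a primary amide.

Counted from the separated molecules: electronic energies, gas phase, geometries from B3LYP-D3(BJ)/def2-SVP throughout. This step's barrier reads 39.0 kcal/mol at B3LYP-D3(BJ)/def2-SVP and 44.6 kcal/mol at ωB97M-V/def2-TZVP, a move by +5.6 kcal/mol. Of its class 217 steps are computed alike: for them that move has a median of +3.7 kcal/mol, and eight of ten lie between +2.1 kcal/mol and +5.5 kcal/mol: this step lies over the upper end of that span. For a next step computed alike expect the barrier at ωB97M-V/def2-TZVP within 1.8 kcal/mol of its barrier at B3LYP-D3(BJ)/def2-SVP plus the class's median: of the steps counted, eight of ten or more bear that out. 5.6 kcal/mol is this step's miss with nothing added, 1.9 kcal/mol its miss with the median added (39.0 kcal/mol gives 42.7 kcal/mol, against 44.6 kcal/mol at ωB97M-V/def2-TZVP); the second is outside the allowance. This step is itself among the 217 steps counted.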